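`C[C:1](C)=[N+:2]=[N-:8].CC(C)OC[C:4]#[CH:9]`

Two methyl groups sit on C1, the carbon end of the diazo unit, and N8 at the other end carries no substituent. On the alkyne, C9 bears a hydrogen, and C4 bears a methylene joined through oxygen to an isopropyl group. The reaction as drawn is `C[C:1](C)=[N+:2]=[N-:8].CC(C)OC[C:4]#[CH:9]>>CC(C)OC[C:4]1=[CH:9][C:1](C)(C)[N:2]=[N:8]1`.

The step drawn here, read from left to right, is a 1,3-dipolar cycloaddition of a diazo compound to an alkyne.

Bonds C1-C9 and N8-C4 form, C1-N2 drops to a single bond, and C4-C9 drops to a double bond. The product holds a ring of five atoms.

What should the structures lead one to expect? The forecaster reasoned that the two methyl groups on C1 would make the dipole more reactive toward an ordinary alkyne. It judged that the ether-bearing methylene on C4 would do little electronically. The alkyne should then behave like an unactivated one. The barrier would be typical of an unactivated case and somewhat below the parent case. The forecaster reasoned that diazo compounds would be energy-rich. It expected a strongly negative reaction energy, with a gain reduced by the non-pyrazole ring that would still be large.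

How high is the barrier? The setting, unless another is named: electronic energy, ωB97M-V/def2-TZVP//B3LYP-D3(BJ)/def2-SVP, the gas phase, with a barrier measured from the separated molecules. The climb comes to a barrier of 10.2 kcal/mol above the separated molecules, in electronic energy at ωB97M-V/def2-TZVP//B3LYP-D3(BJ)/def2-SVP in the gas phase. The blind forecast of 18.0 kcal/mol for the barrier in electronic energy above the separated molecules at ωB97M-V/def2-TZVP//B3LYP-D3(BJ)/def2-SVP in the gas phase was 7.8 kcal/mol too high.

What happens when the kind of energy changes? Zero-point energy is the vibrational energy that a molecule keeps even in its lowest state. With that term included, the step has a barrier of 11.1 kcal/mol above the separated molecules, in electronic energy with zero-point energy at ωB97M-V/def2-TZVP//B3LYP-D3(BJ)/def2-SVP in the gas phase. Enthalpy comes next, with a barrier of 10.6 kcal/mol above the separated molecules, in enthalpy at ωB97M-V/def2-TZVP//B3LYP-D3(BJ)/def2-SVP in the gas phase. Free energy gives a barrier of 23.1 kcal/mol above the separated molecules, in free energy (harmonic, 1 atm) at ωB97M-V/def2-TZVP//B3LYP-D3(BJ)/def2-SVP in the gas phase. The treatment of the low modes gives a barrier of 24.1 kcal/mol above the separated molecules, in free energy (low modes after Grimme, 1 atm) at ωB97M-V/def2-TZVP//B3LYP-D3(BJ)/def2-SVP in the gas phase. The standard state comes last, first with a barrier of 21.2 kcal/mol above the separated molecules, in free energy (harmonic, 1 M) at ωB97M-V/def2-TZVP//B3LYP-D3(BJ)/def2-SVP in the gas phase. The low-mode treatment at that standard state gives a barrier of 22.2 kcal/mol above the separated molecules, in free energy (low modes after Grimme, 1 M) at ωB97M-V/def2-TZVP//B3LYP-D3(BJ)/def2-SVP in the gas phase.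

What do other levels give on the same geometries? Level after level on the same structures (the saddle point and the minima on both sides, from B3LYP-D3(BJ)/def2-SVP), the barrier in electronic energy above the separated molecules in the gas phase reads 7.3 kcal/mol at B3LYP-D3(BJ)/def2-SVP, 6.0 kcal/mol at B3LYP-D3(BJ)/6-31G(d), 9.4 kcal/mol at B3LYP-D3(BJ)/def2-TZVP and 10.2 kcal/mol at ωB97M-V/def2-TZVP. Two of these readings can be set against the level of the geometry. With B3LYP-D3(BJ)/def2-SVP as the reference, B3LYP-D3(BJ)/6-31G(d)//B3LYP-D3(BJ)/def2-SVP gives a barrier, counted from the separated molecules, that is 1.3 kcal/mol lower, in electronic energy in the gas phase. With B3LYP-D3(BJ)/def2-SVP as the reference, B3LYP-D3(BJ)/def2-TZVP//B3LYP-D3(BJ)/def2-SVP gives a barrier, counted from the separated molecules, that is 2.1 kcal/mol higher, in electronic energy in the gas phase.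

Where does the step lead? The path has a reaction energy of -58.1 kcal/mol between the minima at the two ends of the path, in electronic energy at ωB97M-V/def2-TZVP//B3LYP-D3(BJ)/def2-SVP in the gas phase. The same path has a reaction energy of -53.3 kcal/mol between the minima at the two ends of the path, in electronic energy at B3LYP-D3(BJ)/def2-SVP in the gas phase. The two sides have a reaction energy of -61.5 kcal/mol between the separate, relaxed molecules of the two sides, in electronic energy at ωB97M-V/def2-TZVP//B3LYP-D3(BJ)/def2-SVP in the gas phase. The blind forecast of -45.0 kcal/mol for the reaction energy in electronic energy between the separate, relaxed molecules of the two sides at ωB97M-V/def2-TZVP//B3LYP-D3(BJ)/def2-SVP in the gas phase was 16.5 kcal/mol too high.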